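The forecaster could see the two reactants, `[CH2:1]=[CH2:8]` and `C=N/[C:3](=[N:9]/[H])[O:5]C`, the two products, `C=N[C:3]#[N:9]` and `C[O:5][CH2:8][CH3:1]`, and the list of bonds that change; it saw no energy, no length and no bond order from any calculation. The drawn structures say what has to happen. In the reactant H9 is bonded to N9 and the methoxy oxygen O5 is bonded to C3. In the products the former H9 is bonded to C1 and O5 is bonded to C8. Between the two pictures C1-H9 forms, C8-O5 forms, H9-N9 breaks and O5-C3 breaks. The reacting atoms C1, H9, N9, C3, O5 and C8 close a ring of six atoms at the saddle point.

The forecaster reasoned that an unpolarised alkene would be a poor taker of both the hydrogen and the alkoxy group. It thought that the nitrile function made at C3 and N9 would supply the driving force. The forecaster argued that moving an oxygen between two carbons inside a cyclic arrangement would be costly, because the bond from O5 to C3 should have to give way to a great extent before C8 could take the oxygen up. On the barrier it expected a large value for these reasons. For the geometry the forecaster pictured the bond from N9 to H9 as stretched beyond its usual length but not fully broken. It expected the bond from C3 to O5 to be long. The forecaster judged that both the hydrogen transfer and the heavy-atom cleavage would stand near the middle of their change, and it concluded that the transition state would be central.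

The geometry comes before the energies. The calculation gives, for the four forming and breaking bonds, 1.41 Å for C1-H9 and 2.01 Å for C8-O5 and 1.28 Å for H9-N9 and 1.97 Å for O5-C3 at the transition state. How much bonding these distances carry needs a definition: charges are IAO charges and bond orders are Wiberg bond orders in the IAO basis, at B3LYP-D3(BJ)/def2-SVP on the data set's geometries. On the two forming bonds, the bond order of C1-H9 at the transition state, 0.39, and that of C8-O5, 0.40, are about the same. On the two breaking bonds, the bond order of O5-C3 at the transition state, 0.34, is smaller than that of H9-N9, 0.46. The two bonds of the ring that stay in place are described by a bond order of 2.30 for C3-N9 at the transition state and a bond order of 1.42 for C8-C1. On how far each breaking bond has come: O5-C3 has made 67% of its change in bond order, and H9-N9 has made 49% of its change in bond order. For the forming pair, C8-O5 and C1-H9 are about equally far along at the transition state. Over the whole ring, on average the four forming and breaking bonds stand at 49% of their change in bond order at the transition state. The charges at the two atoms that exchange partners are given by the calculation as a charge of -0.51 e on O5 and a charge of 0.25 e on H9.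

The energies need their convention: what follows is electronic energy at B3LYP-D3/TZVP in the gas phase wherever nothing else is named, with each barrier counted from the separate reactants, each as the data set optimised it on its own. The energies are the RGD1 data set's own, at B3LYP-D3/TZVP; the set assigned the saddle point to this reaction with a trained classifier and reports no path followed from it at a DFT level; bond orders and charges are ours, at B3LYP-D3(BJ)/def2-SVP on the data set's geometries. For the forward direction the calculation gives a 64.7 kcal/mol barrier in electronic energy at B3LYP-D3/TZVP in the gas phase (above the separate reactants, each as the data set optimised it on its own). The balance between the two sides is given as a -2.7 kcal/mol reaction energy in electronic energy at B3LYP-D3/TZVP in the gas phase (between the molecules of the two sides, each as the data set optimised it on its own). For the back reaction the calculation gives a 67.4 kcal/mol reverse barrier in electronic energy at B3LYP-D3/TZVP in the gas phase (above the separate products, each as the data set optimised it on its own).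

The verdicts follow item by item. On the height of the barrier: the blind forecast of 44.0 kcal/mol for the barrier in electronic energy at B3LYP-D3/TZVP in the gas phase (above the separate reactants, each as the data set optimised it on its own) came out 20.7 kcal/mol too low. On the nitrogen-hydrogen distance: the blind forecast of 1.35 Å for H9-N9 at the transition state came out 0.07 Å too long, which counts as a hit. On the carbon-oxygen distance at C3: the forecast of 1.95 Å for O5-C3 came out 0.02 Å too short, which counts as a hit. On the position of the saddle point: the blind forecast that the transition state would be central holds: this is a central transition state.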